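`CC(C)[C:3]#[N+:6][O-:7].C/[CH:1]=[CH:2]/C`

Two new bonds have to be made here, C3-C1 and O7-C2. The product holds a ring of five atoms. What has to give way to allow this? C1-C2 drops to a single bond, and C3-N6 drops to a double bond. N6-O7 is drawn single on both sides of the arrow. The reaction of the methyl member is `CC(C)[C:3]#[N+:6][O-:7].C/[CH:1]=[CH:2]/C>>CC(C)[C:3]1=[N:6][O:7][C@H:2](C)[C@H:1]1C`, and that of the bromo member is `CC(C)[C:3]#[N+:6][O-:7].C/[CH:2]=[CH:1]/Br>>CC(C)[C:3]1=[N:6][O:7][C@@H:2](C)[C@@H:1]1Br`. Both start from `CC(C)C#[N+][O-]`, and the second partner is `C/C=C/C` in one case and `C/C=C/Br` in the other.

One thing differs. On C1 the methyl member carries a methyl group, and the bromo member carries a bromine atom. C2 keeps its methyl group in both. C1 is an atom that takes on a new bond, C3-C1. The varied group sits directly on that atom.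

What can be read from the drawing stops at this point, and a sceptic needs three things before saying anything about the swap. How high is the barrier in each member? Where do the atoms stand at each transition state? Does any difference there sit at C3-C1, on the atom that carries the group, or at O7-C2, one atom along?

Energies need a stated footing: what follows is electronic energy at ωB97M-V/def2-TZVP on geometries from B3LYP-D3(BJ)/def2-SVP in the gas phase wherever nothing else is named, with each barrier counted from the separated molecules. In the calculation, going from the methyl member to the bromo member lowers the barrier in electronic energy above the separated molecules at ωB97M-V/def2-TZVP//B3LYP-D3(BJ)/def2-SVP in the gas phase by 1.3 kcal/mol, from 14.6 kcal/mol to 13.3 kcal/mol.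

A barrier alone leaves the geometry open. What has to be known next is how long the two forming bonds are at each saddle point. The methyl member shows lengths of 2.20 Å for C3-C1 and 2.37 Å for O7-C2 at the transition state of the methyl member, and the bromo member shows lengths of 2.19 Å for C3-C1 and 2.30 Å for O7-C2 at the transition state of the bromo member. Distances are one measure, and a second one needs a definition: the bond orders are of Wiberg's kind, in the IAO basis, at B3LYP-D3(BJ)/def2-SVP.

Has C3-C1, the bond that ends on the changed carbon, moved at all, and has the overall progress of the two new bonds moved with it? The two members are about the same in the C3-C1 distance and the mean share of their change in bond order that the two forming bonds have made, all at the transition state. Then comes O7-C2, the bond one atom away from the group. Here O7-C2 at the transition state of the methyl member, 2.37 Å, is longer than that bond at the transition state of the bromo member, 2.30 Å.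

How evenly do the two new bonds form? The methyl member has a synchronicity of 0.86 at the transition state of the methyl member, and the bromo member has a synchronicity of 0.91 at the transition state of the bromo member. Where on the path does the saddle point stand? The transition state is early in both members. And where does the step end? The reaction energy in electronic energy between the separate, relaxed molecules of the two sides at ωB97M-V/def2-TZVP//B3LYP-D3(BJ)/def2-SVP in the gas phase for the methyl member, -49.5 kcal/mol, is higher than that for the bromo member, -50.9 kcal/mol.

Barriers also come from the method that made the geometries: the barrier in electronic energy above the separated molecules at B3LYP-D3(BJ)/def2-SVP in the gas phase for the bromo member, 8.7 kcal/mol, is lower than that for the methyl member, 10.0 kcal/mol.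

Does the barrier go along with the O7-C2 distance at the transition state?

In this pair the lower barrier in electronic energy above the separated molecules at ωB97M-V/def2-TZVP//B3LYP-D3(BJ)/def2-SVP in the gas phase goes with the shorter O7-C2 distance at the transition state.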